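`c1ccc([N+:9](=[CH2:8])[O-:3])cc1.C[CH:1]=[CH2:6]`

The nitrogen N9 of `[CH2:8]=[N+:9]([O-:3])c1ccccc1` carries a phenyl group, the oxygen O3 and the methylene carbon C8, while the alkene `[CH2:6]=[CH:1]C` carries a methyl group on C1 and ends in the unsubstituted carbon C6. The reaction as drawn is `c1ccc([N+:9](=[CH2:8])[O-:3])cc1.C[CH:1]=[CH2:6]>>C[C@@H:1]1[O:3][N:9](c2ccccc2)[CH2:8][CH2:6]1`. The step drawn here, read from left to right, is a 1,3-dipolar cycloaddition of a nitrone to an alkene. C8-C6 forms at the unsubstituted end of the alkene, and O3-C1 forms at the carbon bearing the methyl group. The product `C[C@H]1CCN(c2ccccc2)O1` holds a five-membered ring, with the phenyl group still on nitrogen.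

The forecaster reasoned that the alkene lacked an electron-withdrawing group to lower the relevant orbital gap. The phenyl group on nitrogen should delocalise the dipole and slightly raise the barrier next to an alkyl nitrone. The forecaster reasoned that two pi bonds become two sigma bonds, so the reaction should release energy. A retained weak nitrogen-oxygen bond and a lost conjugation of the nitrone with the phenyl ring should temper that release.

The first question is how high the saddle point lies. The setting, unless another is named: electronic energy, ωB97M-V/def2-TZVP//B3LYP-D3(BJ)/def2-SVP, the gas phase, with a barrier measured from the separated molecules. This step's numbers are for its endo transition state. The calculation arrives at a barrier of 10.4 kcal/mol at ωB97M-V/def2-TZVP//B3LYP-D3(BJ)/def2-SVP in the gas phase, in electronic energy, above the separated molecules. On the height of the climb, the blind forecast of 15.0 kcal/mol for the barrier in electronic energy above the separated molecules at ωB97M-V/def2-TZVP//B3LYP-D3(BJ)/def2-SVP in the gas phase lies 4.6 kcal/mol over the calculated value.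

The same saddle point carries other numbers in other kinds of energy. Zero-point energy enters with a barrier of 12.2 kcal/mol at ωB97M-V/def2-TZVP//B3LYP-D3(BJ)/def2-SVP in the gas phase, in electronic energy with zero-point energy, above the separated molecules. Next comes a barrier of 11.4 kcal/mol at ωB97M-V/def2-TZVP//B3LYP-D3(BJ)/def2-SVP in the gas phase, in enthalpy, above the separated molecules. The free energy of activation is the difference in Gibbs free energy between the saddle point and the separated reactants, at a stated temperature and standard state. On that footing the climb comes out as a barrier of 24.5 kcal/mol at ωB97M-V/def2-TZVP//B3LYP-D3(BJ)/def2-SVP in the gas phase, in free energy (harmonic, 1 atm), above the separated molecules. The treatment of the low modes then leads to a barrier of 25.1 kcal/mol at ωB97M-V/def2-TZVP//B3LYP-D3(BJ)/def2-SVP in the gas phase, in free energy (low modes after Grimme, 1 atm), above the separated molecules. A change of standard state leads to a barrier of 22.6 kcal/mol at ωB97M-V/def2-TZVP//B3LYP-D3(BJ)/def2-SVP in the gas phase, in free energy (harmonic, 1 M), above the separated molecules. With both changes the climb stands at a barrier of 23.2 kcal/mol at ωB97M-V/def2-TZVP//B3LYP-D3(BJ)/def2-SVP in the gas phase, in free energy (low modes after Grimme, 1 M), above the separated molecules.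

The choice of functional and basis set is a separate matter. Level after level on the same structures (the saddle point and the minima on both sides, from B3LYP-D3(BJ)/def2-SVP), the barrier in electronic energy above the separated molecules in the gas phase reads 4.5 kcal/mol at B3LYP-D3(BJ)/def2-SVP, 11.3 kcal/mol at B3LYP/6-31G(d), 4.1 kcal/mol at B3LYP-D3(BJ)/6-31G(d), 7.1 kcal/mol at PBE0-D3(BJ)/def2-TZVP and 10.4 kcal/mol at ωB97M-V/def2-TZVP. Relative to the level of the geometries, from B3LYP-D3(BJ)/def2-SVP to B3LYP/6-31G(d)//B3LYP-D3(BJ)/def2-SVP the barrier, counted from the separated molecules, rises by 6.8 kcal/mol; both barriers are in electronic energy in the gas phase. Next, from B3LYP-D3(BJ)/def2-SVP to B3LYP-D3(BJ)/6-31G(d)//B3LYP-D3(BJ)/def2-SVP the barrier, counted from the separated molecules, moves by 0.4 kcal/mol: the two values count as about the same; both barriers are in electronic energy in the gas phase. Finally, from B3LYP-D3(BJ)/def2-SVP to PBE0-D3(BJ)/def2-TZVP//B3LYP-D3(BJ)/def2-SVP the barrier, counted from the separated molecules, rises by 2.6 kcal/mol; both barriers are in electronic energy in the gas phase.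

Continuum solvent enters last, and the barrier, counted from the separated molecules, rises by 2.3 kcal/mol on the way from the gas phase into a conductor-like polarizable continuum model of acetonitrile, at B3LYP-D3(BJ)/def2-SVP, in electronic energy. In the next continuum, the barrier, counted from the separated molecules, rises by 1.5 kcal/mol on the way from the gas phase into the SMD (solvation model based on density) continuum model of acetonitrile, at B3LYP-D3(BJ)/def2-SVP, in electronic energy. In the third continuum, the barrier, counted from the separated molecules, rises by 1.2 kcal/mol on the way from the gas phase into a conductor-like polarizable continuum model of toluene, at B3LYP-D3(BJ)/def2-SVP, in electronic energy.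

Beyond the saddle point the step runs on to the ring. The path has a -35.7 kcal/mol reaction energy at ωB97M-V/def2-TZVP//B3LYP-D3(BJ)/def2-SVP in the gas phase, in electronic energy, between the minima at the two ends of the path. It also has a -32.4 kcal/mol reaction energy at B3LYP-D3(BJ)/def2-SVP in the gas phase, in electronic energy, between the minima at the two ends of the path. The step has a -40.5 kcal/mol reaction energy at ωB97M-V/def2-TZVP//B3LYP-D3(BJ)/def2-SVP in the gas phase, in electronic energy, between the separate, relaxed molecules of the two sides. The blind forecast of -26.0 kcal/mol for the reaction energy in electronic energy between the separate, relaxed molecules of the two sides at ωB97M-V/def2-TZVP//B3LYP-D3(BJ)/def2-SVP in the gas phase lies 14.5 kcal/mol over the calculated value.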